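How high is the barrier of this step, `CC(=O)OCC(C)(C)[C:5]#[CH:9].C[S:7][OH:8]>>CC(=O)OCC(C)(C)[C:5](=[CH2:9])[S@@:7](C)=[O:8]`?

Begin with the bonds. C9-H8 forms and C5-S7 forms, and O8-H8 breaks. So H8 leaves O8 and lands on C9, the terminal carbon of the alkyne, while the sulfur S7 attaches to C5, the inner alkyne carbon, which carries the quaternary carbon. C9-C5 is drawn as a triple bond in the alkyne and as a double bond in the product. S7 keeps its methyl group and stays joined to O8, with S7-O8 going from a single to a double bond. The ester group at the far end of the chain is drawn alike on both sides.

The step drawn here, read from left to right, is a syn addition of a sulfenic acid to an alkyne over five centres, giving the vinyl sulfoxide.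

That much comes from the drawing. One saddle point, though, can be quoted as several correct numbers, so your question needs some care. What height does the saddle point have? From which starting point is that height counted? Where does the number go when the same geometries are handed to other levels of theory? And what does a continuum of solvent do to it?

One convention comes ahead of any number: what follows is electronic energy at ωB97M-V/def2-TZVP on geometries from B3LYP-D3(BJ)/def2-SVP in the gas phase, with each barrier counted from the separated molecules, wherever nothing else is named. For the two molecules of your drawing, the calculation gives a barrier of 12.5 kcal/mol at ωB97M-V/def2-TZVP//B3LYP-D3(BJ)/def2-SVP in the gas phase, in electronic energy, above the separated molecules.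

Now the starting point. Where else can the count begin? The saddle point also stands at a barrier of 22.3 kcal/mol at ωB97M-V/def2-TZVP//B3LYP-D3(BJ)/def2-SVP in the gas phase, in electronic energy, above the complex of the two partners. Both numbers describe one saddle point, and what differs is the zero.

How far apart do the two zeros lie at the level that supplied the geometries? There, counted from the complex of the two partners the barrier in electronic energy at B3LYP-D3(BJ)/def2-SVP in the gas phase is 14.4 kcal/mol higher than counted from the separated molecules. One caution: in a basis of this size each partner borrows the other's basis functions once the two are close, which lowers the complex and the transition state by a few kcal/mol against the separated molecules (basis-set superposition).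

Next, the level of theory. Hold the geometries fixed and change only the method that supplies the energy. On the geometries optimised at B3LYP-D3(BJ)/def2-SVP, the saddle point's and those of the minima on both sides, the barrier in electronic energy above the separated molecules in the gas phase comes to 5.1 kcal/mol at B3LYP-D3(BJ)/def2-SVP, 15.0 kcal/mol at B3LYP/6-31G(d), 2.9 kcal/mol at PBE0-D3(BJ)/def2-SVP, 12.9 kcal/mol at ωB97X-D/def2-TZVP and 12.5 kcal/mol at ωB97M-V/def2-TZVP.

Each of these can also be read against the level of the geometries, one at a time. Set against B3LYP-D3(BJ)/def2-SVP, B3LYP/6-31G(d)//B3LYP-D3(BJ)/def2-SVP raises the barrier, counted from the separated molecules, by 9.9 kcal/mol; both barriers are in electronic energy in the gas phase. Then, set against B3LYP-D3(BJ)/def2-SVP, ωB97X-D/def2-TZVP//B3LYP-D3(BJ)/def2-SVP raises the barrier, counted from the separated molecules, by 7.8 kcal/mol; both barriers are in electronic energy in the gas phase. Then again, set against B3LYP-D3(BJ)/def2-SVP, PBE0-D3(BJ)/def2-SVP//B3LYP-D3(BJ)/def2-SVP lowers the barrier, counted from the separated molecules, by 2.2 kcal/mol; both barriers are in electronic energy in the gas phase.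

Solvent comes last, through continuum models at the level of the geometries. The barrier, counted from the separated molecules, rises by 3.0 kcal/mol on the way from the gas phase into a conductor-like polarizable continuum model of acetonitrile, at B3LYP-D3(BJ)/def2-SVP, in electronic energy. With the second model of that medium, the barrier, counted from the separated molecules, rises by 2.9 kcal/mol on the way from the gas phase into the SMD (solvation model based on density) continuum model of acetonitrile, at B3LYP-D3(BJ)/def2-SVP, in electronic energy. Turning to the other medium, the barrier, counted from the separated molecules, rises by 1.8 kcal/mol on the way from the gas phase into a conductor-like polarizable continuum model of toluene, at B3LYP-D3(BJ)/def2-SVP, in electronic energy. With its second model, the barrier, counted from the separated molecules, rises by 2.0 kcal/mol on the way from the gas phase into the SMD (solvation model based on density) continuum model of toluene, at B3LYP-D3(BJ)/def2-SVP, in electronic energy.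

Where does the step lead? The path ends on the vinyl sulfoxide `C=C([S@@](C)=O)C(C)(C)COC(C)=O`. The step shows a reaction energy of -19.7 kcal/mol at ωB97M-V/def2-TZVP//B3LYP-D3(BJ)/def2-SVP in the gas phase, in electronic energy, between the minima at the two ends of the path. The same path has a reaction energy of -12.0 kcal/mol at B3LYP-D3(BJ)/def2-SVP in the gas phase, in electronic energy, between the minima at the two ends of the path.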